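`C[C:2]1=[N:3][CH2:8]C[O:6]1`

Start with the ring of atoms in which the bonds change. At the saddle point the reacting atoms form a ring of five: H8, C8, N3, C2 and O6. Keep that ring in view while you read the whole step, `C[C:2]1=[N:3][CH2:8]C[O:6]1>>C[C-:2]=[N+:3]=[CH:8]C[OH:6]`.

What do you have at the start? The reactant `C[C:2]1=[N:3][CH2:8]C[O:6]1` carries a methyl group on C2, and C2 is double-bonded to N3 and single-bonded to O6. N3 is joined to C8, which holds H8, and one methylene group links C8 to O6.

What must happen to reach `C[C-:2]=[N+:3]=[CH:8]C[OH:6]`? Two bonds break and one forms. C2-O6 breaks, and that opens the heterocycle. C8-H8 breaks, and O6-H8 forms, so the hydrogen ends on oxygen as a hydroxyl group. N3-C8 rises to a double bond. In the product as drawn, C2 bears a negative formal charge and N3 a positive one, with N3 double-bonded to both of its carbon neighbours.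

Now you need energies, and every energy belongs to a level. Here is the convention for what comes next: the level is B3LYP-D3(BJ)/def2-SVP in the gas phase and the energies are given in electronic energy, unless something else is named; a barrier is counted from the minimum at the reactant end of the path. The saddle point and the minima on both sides of it were optimised there, and every other level is a single point on those structures.

How high is the climb at the geometry's own level? The calculation gives a barrier of 90.8 kcal/mol in electronic energy above the minimum at the reactant end of the path at B3LYP-D3(BJ)/def2-SVP in the gas phase.

What does the same functional give when its dispersion term is left away? The calculation gives a barrier of 91.4 kcal/mol in electronic energy above the minimum at the reactant end of the path at B3LYP/def2-SVP//B3LYP-D3(BJ)/def2-SVP in the gas phase.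

And with the other functional and the other basis set? There the calculation gives a barrier of 92.8 kcal/mol in electronic energy above the minimum at the reactant end of the path at M06-2X/def2-TZVP//B3LYP-D3(BJ)/def2-SVP in the gas phase.

Next, where does the product end lie? At the geometry's own level the calculation gives a reaction energy of 50.9 kcal/mol in electronic energy between the minima at the two ends of the path at B3LYP-D3(BJ)/def2-SVP in the gas phase. Taking the levels in the same order as before, next comes a reaction energy of 50.2 kcal/mol in electronic energy between the minima at the two ends of the path at B3LYP/def2-SVP//B3LYP-D3(BJ)/def2-SVP in the gas phase. The third level gives a reaction energy of 54.8 kcal/mol in electronic energy between the minima at the two ends of the path at M06-2X/def2-TZVP//B3LYP-D3(BJ)/def2-SVP in the gas phase.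

How much does the barrier move when you change the level? By the calculation, going from B3LYP-D3(BJ)/def2-SVP to B3LYP/def2-SVP//B3LYP-D3(BJ)/def2-SVP, in electronic energy in the gas phase, moves the barrier, counted from the minimum at the reactant end of the path, by 0.6 kcal/mol, which counts as about the same. For the remaining level, going from B3LYP-D3(BJ)/def2-SVP to M06-2X/def2-TZVP//B3LYP-D3(BJ)/def2-SVP, in electronic energy in the gas phase, raises the barrier, counted from the minimum at the reactant end of the path, by 2.0 kcal/mol.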